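The trimethylsilyl member: `C[Si](C)(C)/[CH:9]=[CH:4]/[CH2:8][B:3](Cl)Cl>>C[Si](C)(C)[C@H:9]([CH:4]=[CH2:8])[B:3](Cl)Cl`. The tert-butyl member: `CC(C)(C)/[CH:9]=[CH:4]/[CH2:8][B:3](Cl)Cl>>CC(C)(C)[C@@H:9]([CH:4]=[CH2:8])[B:3](Cl)Cl`. Read from left to right, both reactions drawn here are of one class: each is a 1,3-borotropic shift of an allylboron compound.

Same in both: B3 carries two chlorines and sits on the methylene carbon C8, C8 is bonded to C4, and C4 is double-bonded to C9, which carries one hydrogen and the varied group. C4 carries one hydrogen as well. The two chlorines stay on B3 throughout. The bond changes are also the same in both: B3-C9 forms and B3-C8 breaks, which puts boron on the other end of the three-carbon chain. C8-C4 rises to a double bond and C4-C9 drops to a single bond.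

The one group that differs sits on C9. In the trimethylsilyl member it is a trimethylsilyl group, bonded to C9 through silicon; in the tert-butyl member it is a tert-butyl group, bonded to C9 through a quaternary carbon. C9 is the atom that gains the new bond to boron, and the varied group stays on it. Each product has C9 carrying hydrogen, B3 with its two chlorines, the varied group and a vinyl group made of C4 and C8, with C8 as the methylene end. C9 is a stereocentre in both products.

The level B3LYP-D3(BJ)/def2-SVP and the gas phase apply to every barrier here; for either member a barrier is the height above the reactant at its lowest located minimum; a gap is called only where it is larger than 1.0 kcal/mol; the geometries come from B3LYP-D3(BJ)/def2-SVP for both kinds of energy, the harmonic frequencies from the same level; for the free energies every molecule counts as an ideal gas at 1 atm and 298.15 K. For the trimethylsilyl member the barrier in electronic energy is 21.2 kcal/mol, for the tert-butyl member it is 23.9 kcal/mol, a gap of 2.7 kcal/mol with the trimethylsilyl member as the lower. In free energy one finds a barrier of 23.8 kcal/mol for the trimethylsilyl member and of 26.3 kcal/mol for the tert-butyl member; the gap is 2.5 kcal/mol, and the lower barrier is the trimethylsilyl member's. The change from electronic energy to free energy moves the trimethylsilyl member's barrier by +2.6 kcal/mol and the tert-butyl member's by +2.4 kcal/mol; the gap between the two, counted as the tert-butyl member's barrier less the trimethylsilyl member's, changes from +2.7 kcal/mol to +2.5 kcal/mol, by 0.2 kcal/mol. Over 130 counted pairs, made of 95 reactions of this class, a gap moves by 0.5 kcal/mol in the median where a barrier moves by 2.2 kcal/mol (sizes alone), and by 0.9 kcal/mol or less in eight pairs of ten; of the 88 pairs whose gap is called in electronic energy, the order in free energy is the same in 82, the reverse in none and too close to call in 6; this pair is among those counted. For a further pair of this class, the gap in free energy is estimated as the gap in electronic energy, plus or minus 0.9 kcal/mol in eight cases of ten; the barriers themselves move at least twice as far: 2.2 kcal/mol in the median against 0.5 kcal/mol; what is counted is what the change of the kind of energy does to a pair's gap, not the error of the harmonic treatment. Worked on this pair: a move of 0.2 kcal/mol, within the allowance of 0.9 kcal/mol; and the order stands: the lower barrier is the trimethylsilyl member's in electronic energy and in free energy.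

How often such an estimate holds was counted on some computed cases of the class; for further cases it may hold less often.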